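In the labelled reaction `CC(=O)O[C:1](=[CH2:9])[CH2:6][N+:4](C)(C)[O-:3]>>CC(=O)O[C:1]([CH2:9][O:3][N:4](C)C)=[CH2:6]`, N4 carries a formal positive charge, two methyl groups and the formally negative oxygen O3. The fourth neighbour of N4 is the methylene carbon C6, which is joined to C1. C1 bears the acetoxy group and a double bond to the methylene end C9. Read from the drawing, C9-O3 forms and C6-N4 breaks, while C9-C1 drops to a single bond and C1-C6 rises to a double bond. The step drawn here, read from left to right, is a [2,3]-Meisenheimer rearrangement of an allylic amine oxide.

The forecaster reasoned that the positive charge on N4 should weaken C6-N4. It thought O3 an excellent nucleophile at an ideal distance from C9. The acetoxy group on C1 was thought to neither help nor hinder strongly. These features should ease the climb. The forecaster expected a downhill step. It reasoned that the charge separation of the reactant should be costly. It argued that the neutral product should gain from a new carbon-oxygen bond, which it mistakenly took to replace the weak dative oxide bond; the bond replaced is C6-N4, and N4-O3 remains as an ordinary single bond.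

What follows is electronic energy at ωB97M-V/def2-TZVP on geometries from B3LYP-D3(BJ)/def2-SVP in the gas phase, with each barrier counted from the reactant at its lowest located minimum, wherever nothing else is named. The climb comes out as a barrier of 27.2 kcal/mol in electronic energy above the reactant at its lowest located minimum at ωB97M-V/def2-TZVP//B3LYP-D3(BJ)/def2-SVP in the gas phase. The blind forecast of 20.0 kcal/mol for the barrier in electronic energy above the reactant at its lowest located minimum at ωB97M-V/def2-TZVP//B3LYP-D3(BJ)/def2-SVP in the gas phase came out 7.2 kcal/mol too low.

The same structures can be carried through other functionals and basis sets. On the geometries optimised at B3LYP-D3(BJ)/def2-SVP, the saddle point's and those of the minima on both sides, the barrier in electronic energy above the reactant at its lowest located minimum in the gas phase comes to 15.7 kcal/mol at B3LYP-D3(BJ)/def2-SVP, 16.2 kcal/mol at B3LYP/6-31G(d), 17.4 kcal/mol at B3LYP-D3(BJ)/def2-TZVP, 24.4 kcal/mol at ωB97X-D/def2-TZVP and 27.2 kcal/mol at ωB97M-V/def2-TZVP. Each of these can be set against the level of the geometry itself. With B3LYP-D3(BJ)/def2-SVP as the reference, B3LYP/6-31G(d)//B3LYP-D3(BJ)/def2-SVP moves the barrier, counted from the reactant at its lowest located minimum, by no more than 0.5 kcal/mol, in electronic energy in the gas phase: the two values count as about the same. Next, with B3LYP-D3(BJ)/def2-SVP as the reference, B3LYP-D3(BJ)/def2-TZVP//B3LYP-D3(BJ)/def2-SVP gives a barrier, counted from the reactant at its lowest located minimum, that is 1.7 kcal/mol higher, in electronic energy in the gas phase. Then comes the third comparison: with B3LYP-D3(BJ)/def2-SVP as the reference, ωB97X-D/def2-TZVP//B3LYP-D3(BJ)/def2-SVP gives a barrier, counted from the reactant at its lowest located minimum, that is 8.7 kcal/mol higher, in electronic energy in the gas phase.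

Two solvents come last, each under two continuum models. At B3LYP-D3(BJ)/def2-SVP, in electronic energy, a conductor-like polarizable continuum model of acetonitrile in place of the gas phase raises the barrier, counted from the reactant at its lowest located minimum, by 4.9 kcal/mol. For the second model of that solvent, at B3LYP-D3(BJ)/def2-SVP, in electronic energy, the SMD (solvation model based on density) continuum model of acetonitrile in place of the gas phase raises the barrier, counted from the reactant at its lowest located minimum, by 4.2 kcal/mol. The other solvent follows in the same way. At B3LYP-D3(BJ)/def2-SVP, in electronic energy, a conductor-like polarizable continuum model of toluene in place of the gas phase raises the barrier, counted from the reactant at its lowest located minimum, by 2.5 kcal/mol. Its second model completes the set: at B3LYP-D3(BJ)/def2-SVP, in electronic energy, the SMD (solvation model based on density) continuum model of toluene in place of the gas phase raises the barrier, counted from the reactant at its lowest located minimum, by 1.8 kcal/mol.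

The path leads to the neutral product `C=C(CON(C)C)OC(C)=O`. The step shows a reaction energy of -16.5 kcal/mol in electronic energy between the minima at the two ends of the path at B3LYP-D3(BJ)/def2-SVP in the gas phase. It also shows a reaction energy of -12.7 kcal/mol in electronic energy between the minima at the two ends of the path at ωB97M-V/def2-TZVP//B3LYP-D3(BJ)/def2-SVP in the gas phase. The calculation adds a reaction energy of -10.3 kcal/mol in electronic energy between the reactant and the product, each at its lowest located minimum at ωB97M-V/def2-TZVP//B3LYP-D3(BJ)/def2-SVP in the gas phase. The blind forecast of -25.0 kcal/mol for the reaction energy in electronic energy between the reactant and the product, each at its lowest located minimum at ωB97M-V/def2-TZVP//B3LYP-D3(BJ)/def2-SVP in the gas phase came out 14.7 kcal/mol too low.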